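The part that moves in each molecule is the bond from a carbonyl carbon to a ring nitrogen, and this answer reads both drawings outward from that bond. The first drawing is `COC(=O)N[C@@H]1C[C@H](C(=O)Nc2ccc(Cl)cc2)[CH2:3][N:2]([C:1]([c:4]2cccc(-c3ccco3)c2)=[O:5])[CH2:6]1`, compound P, and the second is `CN1CCN(c2cccc3c2[CH2:8][N:9]([C:7]([c:10]2ncc(-c4ccc(Cl)cc4)c[cH:13]2)=[O:11])[CH2:12]C3)CC1`, compound Q. The step, each time, is a turn about the carbon-nitrogen bond in a tertiary amide. Alike in both: the nitrogen lies in a six-membered ring, it is flanked by ring methylene carbons, and the carbonyl carbon also holds an aromatic ring. The labels C1, N2 and O5 in compound P correspond to C7, N9 and O11 in compound Q.

The molecules differ in what lies behind those atoms. In compound P, N2 sits in a piperidine ring; C3 leads to a ring carbon holding a secondary amide with a chlorophenyl group, and C6 leads to a ring carbon holding a methyl carbamate. C4 belongs to a benzene ring with a furan ring at its meta position. In compound Q, N9 sits in a ring fused to a benzene ring; C8 is bonded directly to that benzene ring, whose neighbouring carbon holds a methylpiperazine, while C12 is bonded to a further methylene carbon. C10 belongs to a pyridine ring, bonded to that ring's nitrogen and to C13, and a chlorophenyl group sits on the pyridine ring.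

The energies and structures are those of the neural network potential OrbMol v2. The account opens with compound P. C6 and C3 of compound P trade places: C6 is on the side of O5 at the start, C3 at the end. At the start C1-N2 of compound P is 1.38 Å, at the transition state 1.44 Å, at the end 1.37 Å. C1-C4 of compound P turns as well on the way. Energies are gas-phase electronic energy, measured from the first minimum. The rotation crosses a 10.1 kcal/mol barrier for compound P. Each barrier comes from one starting conformer only. Counted from the start, the final form of compound P is 1.8 kcal/mol higher. The potential imitates ωB97M-V/def2-TZVPD.

The same account now goes to the second drawing, with its fused ring beside the moving bond. C12 and C8 of compound Q trade places: C12 is on the side of O11 at the start, C8 at the end. C7-N9 of compound Q moves from 1.36 Å through 1.44 Å in the transition state to 1.36 Å. At the transition state C12 and C8 of compound Q straddle the carbonyl plane and lean toward O11. The torsion O11-C7-N9-C8 of compound Q goes from about -155° at the start to 60° at the transition state and to about 5° at the end. The torsion angle O11-C7-N9-C12 of compound Q reads -61° in the transition state, against about -5° at the start and about 165° at the end. What happens at the nitrogen and at the carbonyl group on the way? At the transition state the angle sum at N9 of compound Q comes to about 330°; it is 353° at the start and 357° at the end. C7-O11 of compound Q is 1.22 Å at the start, 1.20 Å at the transition state and 1.22 Å at the end. C7-C10 of compound Q turns as well on the way. The tilt about C7-C10, counted from flat, of compound Q reads about 5° in the transition state, against about 40° at the start and about 40° at the end. The forward passage crosses a barrier of 16.4 kcal/mol for compound Q, and the return crosses a barrier of 15.0 kcal/mol for the way back of compound Q. The end of compound Q lies 1.4 kcal/mol above the start. Each molecule has a single computed transition state here, and more may exist.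

Which of the two crosses the lower barrier? Compound P passes over a barrier 6.3 kcal/mol lower than that of compound Q. The drawings set a benzene ring with a furan beside a pyridine ring with a chlorophenyl group, and a piperidine ring beside a fused ring system. These are different molecules, so a gap in barrier need not come from the axis alone.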